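How high is the barrier in `Clc1ccc([C:2]#[N+:1][S-:6])cc1.N#CC[CH:5]=[CH2:9]>>N#CC[C@H:5]1[C:2](c2ccc(Cl)cc2)=[N:1][S:6][CH2:9]1`, and how far does that number differ from one level of theory to the next?

Start with the bonds, and read them off the drawing. Two bonds have to be made, C2-C5 and S6-C9. As for breaking, every pair of atoms bonded on the left stays bonded on the right. C5-C9 drops to a single bond. C2-N1, drawn triple on the left, is drawn double on the right. Now see what each atom brings. C2 carries the chlorophenyl ring, N1 the formal positive charge and S6 the formal negative charge. C5 carries the cyanomethyl group, and C9 is the methylene end of the alkene. The chain of C2, N1 and S6 closes onto C5 and C9, so the product holds a five-membered ring.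

The step drawn here, read from left to right, is a 1,3-dipolar cycloaddition of a nitrile sulfide to an alkene.

The saddle point and the minima on both sides were optimised at B3LYP-D3(BJ)/def2-SVP, and each other level here is a single point on those geometries. Two questions are open. How high is the barrier at each level? And how far does each single point stand from the level of the geometry?

The level is B3LYP-D3(BJ)/def2-SVP in the gas phase and the energies are given in electronic energy, unless something else is named; a barrier is counted from the separated molecules. The calculation assigns the step a barrier of 4.9 kcal/mol in electronic energy above the separated molecules at B3LYP-D3(BJ)/def2-SVP in the gas phase. The first single point gives a barrier of 6.3 kcal/mol in electronic energy above the separated molecules at PBE0-D3(BJ)/def2-TZVP//B3LYP-D3(BJ)/def2-SVP in the gas phase. The second one yields a barrier of 8.5 kcal/mol in electronic energy above the separated molecules at ωB97X-D/def2-SVP//B3LYP-D3(BJ)/def2-SVP in the gas phase.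

Now look at the two ends of the path, the reactants on one side and the ring on the other. Here the calculation has a reaction energy of -45.0 kcal/mol in electronic energy between the separate, relaxed molecules of the two sides at B3LYP-D3(BJ)/def2-SVP in the gas phase. The first single point brings a reaction energy of -52.8 kcal/mol in electronic energy between the separate, relaxed molecules of the two sides at PBE0-D3(BJ)/def2-TZVP//B3LYP-D3(BJ)/def2-SVP in the gas phase. From the second comes a reaction energy of -52.1 kcal/mol in electronic energy between the separate, relaxed molecules of the two sides at ωB97X-D/def2-SVP//B3LYP-D3(BJ)/def2-SVP in the gas phase.

That leaves the second question, and we take the barriers again in the same order of levels. Set against B3LYP-D3(BJ)/def2-SVP, PBE0-D3(BJ)/def2-TZVP//B3LYP-D3(BJ)/def2-SVP raises the barrier, counted from the separated molecules, by 1.4 kcal/mol, both in electronic energy in the gas phase. For the remaining level, set against B3LYP-D3(BJ)/def2-SVP, ωB97X-D/def2-SVP//B3LYP-D3(BJ)/def2-SVP raises the barrier, counted from the separated molecules, by 3.6 kcal/mol, both in electronic energy in the gas phase.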